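How high is the barrier of the step `O=[C:6]1[CH2:1][C:9](Cl)=[C:7](c2ccccc2)[CH2:5][O:3]1>>O=[C:6]=[O:3].Cl[C:9](=[CH2:1])[C:7](c1ccccc1)=[CH2:5]`, and how far does that number differ from one level of theory to another?

Two bonds have to break, C1-C6 and C5-O3, and no bond appears between atoms that were unbonded. C1-C9 rises to a double bond, C7-C5 rises to a double bond and O3-C6 rises to a double bond, while C9-C7 drops to a single bond. As drawn, `O=[C:6]1[CH2:1][C:9](Cl)=[C:7](c2ccccc2)[CH2:5][O:3]1` is a six-membered ring of C6, C1, C9, C7, C5 and O3. C6 carries the carbonyl oxygen, C9 the chlorine and C7 the phenyl group. Breaking C1-C6 and C5-O3 takes C6 out of the ring with both its oxygens, as carbon dioxide `O=C=O`. The four carbons that remain, C1, C9, C7 and C5, make up the diene `[CH2:1]=[C:9](Cl)[C:7](=[CH2:5])c1ccccc1`, with its methylene ends at C1 and C5.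

As drawn, from left to right, this step is a retro-hetero-Diels-Alder loss of carbon dioxide from a 3,6-dihydro-2-pyranone to a diene.

The saddle point and the minima on both sides were optimised at B3LYP-D3(BJ)/def2-SVP, and every other level is a single point on those geometries. What does the move from that level to each of the others do to the barrier? How high is the barrier at each level? And what reaction energy belongs to each?

Barriers are counted from the reactant at its lowest located minimum; unless something else is named they are given in electronic energy, in the gas phase, at B3LYP-D3(BJ)/def2-SVP.

The shifts come next, the dispersion term first. At B3LYP-D3(BJ)/def2-SVP, in electronic energy, the D3(BJ) dispersion term lowers the barrier, counted from the reactant at its lowest located minimum, by 1.2 kcal/mol. Then comes the second shift. In electronic energy in the gas phase, the change from B3LYP-D3(BJ)/def2-SVP to M06-2X/6-31G(d)//B3LYP-D3(BJ)/def2-SVP raises the barrier, counted from the reactant at its lowest located minimum, by 9.2 kcal/mol.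

Now the barriers themselves. On the geometries optimised at B3LYP-D3(BJ)/def2-SVP, the saddle point's and those of the minima on both sides, the barrier in electronic energy above the reactant at its lowest located minimum in the gas phase comes to 40.3 kcal/mol at B3LYP-D3(BJ)/def2-SVP, 41.4 kcal/mol at B3LYP/def2-SVP and 49.5 kcal/mol at M06-2X/6-31G(d).

The reaction energy sets the reactant against carbon dioxide and the diene, each taken on its own. The geometry's own level gives a reaction energy of 3.6 kcal/mol in electronic energy between the separate, relaxed molecules of the two sides at B3LYP-D3(BJ)/def2-SVP in the gas phase. With the dispersion term left out, the step comes to a reaction energy of -0.4 kcal/mol in electronic energy between the separate, relaxed molecules of the two sides at B3LYP/def2-SVP//B3LYP-D3(BJ)/def2-SVP in the gas phase. The remaining entry is a reaction energy of 7.9 kcal/mol in electronic energy between the separate, relaxed molecules of the two sides at M06-2X/6-31G(d)//B3LYP-D3(BJ)/def2-SVP in the gas phase. Outside that comparison, ωB97M-V/def2-TZVP, which benchmarks usually find more accurate, gives this step a barrier of 45.6 kcal/mol and a reaction energy of +2.2 kcal/mol on the same geometries.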